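How high is the barrier for the step `C/[N+:9]([CH2-:6])=[CH:2]/[C:1](C)=O.CO[C:4](C)=[CH2:7]>>CO[C@:4]1(C)[C@@H:2]([C:1](C)=O)[N:9](C)[CH2:6][CH2:7]1`, and how far have its two new bonds come at the transition state?

The forecaster reasoned at once that the substitution pattern should decide how uneven the making of the two bonds would be. That is a good place for us to begin, with the drawing and nothing else in front of us.

The step drawn here, read from left to right, is a 1,3-dipolar cycloaddition of an azomethine ylide to an alkene.

To keep the names straight, partner A is `[CH2-:6]/[N+:9](C)=[CH:2]\[C:1](C)=O`, which bears C1, C2, C6 and N9, and partner B is `[CH2:7]=[C:4](C)OC`, which bears C4 and C7.

Now read the labels off the drawing, one atom at a time. C2 carries the acetyl group. N9 stands between C2 and C6 and keeps its methyl group. C6 is a bare methylene end. On the other molecule, C4 bears a methoxy group and a methyl group, and C7 is a bare methylene end. Two bonds form, C2-C4 and C6-C7, and the C4-C7 and C2-N9 double bonds drop to single bonds. The formal plus charge on N9 and the formal minus charge on C6 are gone in the product `CO[C@@]1(C)CCN(C)[C@@H]1C(C)=O`. That product contains a five-membered ring with the nitrogen in it, and it keeps the acetyl group, the methoxy group and all the methyl groups.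

So far we have only read the picture, so let us follow the forecaster's argument from here. The forecaster reasoned that the acetyl group should drain charge from the ylide and leave C2 the poor terminus, but this is probably mistaken, since that group makes C2 the enolate-like, nucleophilic end. From its premise the forecaster reasoned that C6 should hold the nucleophilic character, though C6 is probably the iminium-like, electrophilic end. To the forecaster, C4 would bear positive character, and C7 would be the electron-rich end of the alkene. On its own reading of the ylide, the forecaster judged that C2 and C4 would be a poor electronic match, so it expected that distance to be the longer one at the saddle point, with C6-C7 further along. It expected both partial bonds to have ordinary cycloaddition lengths. The forecaster assumed a central transition state, roughly midway along the path. The forecaster reasoned that the barrier should depend on a simple alkene and on a pairing that, on the same reading of the ylide, would miss the best donor and acceptor sites.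

Now to the calculation, and let us begin with the geometry, the plainest thing to read. The optimised structure has C2-C4 at 2.96 Å at the transition state, on the way to C2-C4 at 1.55 Å at the product end of the path.

The blind forecast of 2.42 Å for C2-C4 at the transition state is 0.54 Å shorter than the calculated value.

At the other end of the ylide, the saddle point has C6-C7 at 2.05 Å, and the path ends with C6-C7 at 1.53 Å at the product end of the path.

For this distance, the blind forecast of 2.20 Å for C6-C7 at the transition state is 0.15 Å longer than the calculated value and counts as a hit.

Lengths are one ruler, and a second one comes next. Charges are IAO charges and bond orders are Wiberg bond orders in the IAO basis, at B3LYP-D3(BJ)/def2-SVP. The two forming links show C2-C4 with a bond order of 0.13 at the transition state and C6-C7 with a bond order of 0.46. In the alkene, the same structure shows C4-C7 with a bond order of 1.44.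

How far has the reaction come, then? C2-C4 has made 14% of its change in bond order, and C6-C7 has made 46% of its change in bond order. On average the two forming bonds stand at 30% of their change in bond order.

The blind forecast that the transition state would be central does not hold: the saddle point is early.

Next, look at the motion across the top. The saddle point carries a single imaginary frequency of 359i cm-1. Within that motion, C2-C4 makes up 10% of the stretching of the two forming bonds in the imaginary mode, and C6-C7 makes up 90% of the stretching of the two forming bonds in the imaginary mode. As for the course of the path, along the path the bonds change in one stage, and along the path C6-C7 changes before C2-C4.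

Only now do we turn to energies, and we need to fix the convention. The setting, unless another is named: free energy (low modes after Grimme, 1 M), ωB97M-V/def2-TZVP//B3LYP-D3(BJ)/def2-SVP, the gas phase, with a barrier measured from the complex of the two partners.

What do the partners pay to reach this geometry? The electronic distortion energy of partner B at B3LYP-D3(BJ)/def2-SVP in the gas phase, 14.0 kcal/mol, is larger than that of partner A, 9.7 kcal/mol. Against that stands an electronic interaction energy of -20.9 kcal/mol between the two distorted partners at the transition state at B3LYP-D3(BJ)/def2-SVP in the gas phase.

Past the saddle point, the path arrives at the cyclic product, with a reaction energy that comes to -38.9 kcal/mol between the minima at the two ends of the path, in free energy (low modes after Grimme, 1 M) at ωB97M-V/def2-TZVP//B3LYP-D3(BJ)/def2-SVP in the gas phase.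

That leaves your first question, the height of the barrier itself. Keeping the structures of the saddle point and of the minima on both sides as B3LYP-D3(BJ)/def2-SVP gave them, the barrier in free energy (low modes after Grimme, 1 M) above the complex of the two partners in the gas phase is 11.3 kcal/mol at B3LYP-D3(BJ)/def2-SVP, 12.9 kcal/mol at B3LYP/6-31G(d), 12.6 kcal/mol at M06-2X/6-31G(d), 13.4 kcal/mol at ωB97X-D/def2-SVP and 15.7 kcal/mol at ωB97M-V/def2-TZVP.

The blind forecast of 19.0 kcal/mol for the barrier in free energy (low modes after Grimme, 1 M) above the complex of the two partners at ωB97M-V/def2-TZVP//B3LYP-D3(BJ)/def2-SVP in the gas phase lies 3.3 kcal/mol over the calculated value.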